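Start with what the drawing shows. The open chain `C/[CH:1]=[CH:4]\[C:5](N)=[CH:8]/N` has four carbons in a row, C1, C4, C5 and C8, drawn as two double bonds joined by the single bond C5-C4. C1 at one end bears a methyl group and a hydrogen. C8 at the other end bears an amino group and a hydrogen. C5, an inner carbon, bears a second amino group, and C4 has only a hydrogen. In the product `C[C@H:1]1[CH:4]=[C:5](N)[C@@H:8]1N` the two ends are joined: C8-C1 forms, and a four-membered carbon ring results. C4-C1 drops to a single bond, C5-C8 drops to a single bond, and C5-C4 rises to a double bond. In the ring the amino group on C5 still sits on an alkene carbon, while the one on C8 now sits on a saturated carbon, next to the carbon with the methyl group.

What would one make of this with no computer at hand? The forecaster reasoned that the conjugation of the amino-substituted diene would be given up in a tense small ring, so that the closure should cost energy. From that it inferred that the transition state should look like the ring and would therefore come late. The forecaster judged a four-electron closure to be costly by nature. It thought that the two end groups, both drawn cis to the chain, would lift the starting point and pay part of the price, and it expected the amino group on C5 to help as well. The forecaster expected the path to run in one continuous stage, since the new bond and the shifting double bonds should be coupled through a single cyclic transition state.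

Now to the computed path, with two conventions stated beforehand: what follows is electronic energy at B3LYP-D3(BJ)/def2-SVP in the gas phase wherever nothing else is named, with each barrier counted from the minimum at the reactant end of the path, and bond orders are Wiberg bond orders in the IAO basis. The thing to watch is the distance between the two chain ends. Close to the top of the profile, at 49% of the stretch of the path in which the bonds change the electronic energy at B3LYP-D3(BJ)/def2-SVP in the gas phase is 49.0 kcal/mol above the minimum at the reactant end of the path, with C8-C1 at 2.28 Å (bond order 0.50). On the location of the saddle point, the blind forecast that the transition state would be late does not hold: judged by how far the bond changes have come, the transition state is central. What does the ring look like near the end of the stretch? There, at 97% of the stretch of the path in which the bonds change the electronic energy at B3LYP-D3(BJ)/def2-SVP in the gas phase is 21.7 kcal/mol above the minimum at the reactant end of the path, with C8-C1 at 1.76 Å (bond order 0.88). The blind forecast that the path would run in one stage holds: the path runs in one stage.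

That leaves the height of the climb. The calculation finds a barrier of 49.0 kcal/mol in electronic energy above the minimum at the reactant end of the path at B3LYP-D3(BJ)/def2-SVP in the gas phase. A single-point energy on the same geometries yields a barrier of 51.9 kcal/mol in electronic energy above the minimum at the reactant end of the path at ωB97M-V/def2-TZVP//B3LYP-D3(BJ)/def2-SVP in the gas phase. As for the height, the blind forecast of 36.0 kcal/mol for the barrier in electronic energy above the minimum at the reactant end of the path at B3LYP-D3(BJ)/def2-SVP in the gas phase came out 13.0 kcal/mol too low.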